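In `[CH2:5]=[O+:2][O-:6].COCC(COC)C[OH:8]>>COCC(COC)C[O:8][CH2:5][O:2][OH:6]`, C5-O8 and O6-H8 form and O8-H8 breaks. C5-O2 drops to a single bond in the same step. The step drawn here, read from left to right, is an addition of the O-H bond of a single water or alcohol molecule across a carbonyl oxide, computed in the gas phase. Partner A is `[CH2:5]=[O+:2][O-:6]`, which bears O2, C5 and O6, and partner B is `COCC(C[OH:8])COC`, which bears H8 and O8.

On the drawn structures, C5 carries two hydrogens besides O2, O2 holds a formal positive charge and O6 a formal negative one. O8 stands on a methylene group, and the next carbon along bears two methoxymethyl arms. H8 has to pass from O8 to O6, and O8 has to attach to C5. In the product, O8, C5, O2 and O6 stand in a row, with H8 at the O6 end of that chain. Does one saddle point carry all of these changes, or does the path stop at an intermediate on the way? The path runs in one stage, through a saddle point with a single imaginary frequency of 235i cm-1.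

How long are the three bonds at that point? The optimised structure has 2.05 Å for C5-O8 and 1.65 Å for O6-H8 and 1.02 Å for O8-H8 at the transition state. The ends of the path supply the scale, with C5-O8 measuring 1.39 Å at the product end of the path and O6-H8 measuring 0.98 Å. For the breaking bond, the reference is O8-H8 measuring 0.98 Å at the reactant end of the path.

How far has each bond come on a common scale? For this question, the bond orders are of Wiberg's kind, in the IAO basis, at B3LYP-D3(BJ)/def2-SVP. In the calculation, C5-O8 stands at 30% of its change in bond order at the transition state, O6-H8 stands at 12% of its change in bond order and O8-H8 stands at 11% of its change in bond order. Comparing the new carbon-oxygen bond with each bond to H8, at the transition state, O6-H8 is less advanced than C5-O8, and at the transition state, O8-H8 is less advanced than C5-O8. And how do the two bonds to H8 relate to each other? Along the path O6-H8 and O8-H8 change together, and O6-H8 and O8-H8 are about equally far along at the transition state. Where, then, does the saddle point lie between the two ends? On average the three forming and breaking bonds stand at 17% of their change in bond order at the transition state, and the transition state is early.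

The energies come next. What follows is electronic energy at ωB97M-V/def2-TZVP on geometries from B3LYP-D3(BJ)/def2-SVP in the gas phase, with each barrier counted from the complex of the two partners, wherever nothing else is named. Which way do electrons pass between the partners? On the frontier orbitals, the gap from the HOMO of partner B to the LUMO of partner A at B3LYP-D3(BJ)/def2-SVP, 4.3 eV, is smaller than the gap from the HOMO of partner A to the LUMO of partner B at B3LYP-D3(BJ)/def2-SVP, 7.9 eV. What does it cost to bend each partner into shape? The electronic distortion energy of partner A at B3LYP-D3(BJ)/def2-SVP in the gas phase, 10.8 kcal/mol, is larger than that of partner B, 8.5 kcal/mol. Opposite that cost stands an electronic interaction energy of -27.8 kcal/mol between the two distorted partners at the transition state at B3LYP-D3(BJ)/def2-SVP in the gas phase.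

How high is the barrier? The calculation gives a 2.2 kcal/mol barrier at ωB97M-V/def2-TZVP//B3LYP-D3(BJ)/def2-SVP in the gas phase, in electronic energy, above the complex of the two partners. Where does the step end? The computed path finishes with a -46.5 kcal/mol reaction energy at ωB97M-V/def2-TZVP//B3LYP-D3(BJ)/def2-SVP in the gas phase, in electronic energy, between the minima at the two ends of the path.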